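Which groups sit on the reacting atoms of `COC/[CH:5]=[CH:9]/[CH:2]=[CH2:1].CO/[CH:8]=[CH:6]/C#N>>COC[C@@H:5]1[CH:9]=[CH:2][CH2:1][C@H:6](C#N)[C@H:8]1OC`? C5 bears a methoxymethyl group and C1 is a methylene end, while C8 bears a methoxy group and C6 a cyano group. As drawn, from left to right, this step is a Diels-Alder reaction. Two bonds form, C1-C6 and C5-C8, and a six-membered ring closes. C2-C9 rises to a double bond, and C1-C2, C5-C9 and C6-C8 drop to single bonds. The path taken here is the endo one.

What would such a step cost? The forecaster reasoned that the methoxy donor would partly cancel the effect of the cyano group, so that the barrier would be lowered only slightly against an unactivated case. It expected the adjacent substituted centres at C5 and C8 to push the barrier back up. What would the step release? The forecaster reasoned that trading two pi bonds for two sigma bonds would make the step strongly downhill, and it expected the vicinal substituents to take a little of that back.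

A convention has to be fixed first: energies are given in electronic energy at ωB97M-V/def2-TZVP//B3LYP-D3(BJ)/def2-SVP in the gas phase and a barrier is counted from the separated molecules, unless something else is named. How high is the saddle point, then? The calculation gives a barrier of 25.6 kcal/mol at ωB97M-V/def2-TZVP//B3LYP-D3(BJ)/def2-SVP in the gas phase, in electronic energy, above the separated molecules. The blind forecast of 22.0 kcal/mol for the barrier in electronic energy above the separated molecules at ωB97M-V/def2-TZVP//B3LYP-D3(BJ)/def2-SVP in the gas phase came out 3.6 kcal/mol too low.

Must the count start from the separated molecules? The two partners also form a complex, and from that minimum the climb comes out as a barrier of 28.7 kcal/mol at ωB97M-V/def2-TZVP//B3LYP-D3(BJ)/def2-SVP in the gas phase, in electronic energy, above the complex of the two partners. How far apart do the two zeros lie? Counted from the complex of the two partners the barrier in electronic energy at B3LYP-D3(BJ)/def2-SVP in the gas phase is 4.8 kcal/mol higher than counted from the separated molecules. Keep basis-set superposition in mind: with a double-zeta basis, partners that sit close use each other's basis functions, so the complex and the saddle point both come out a few kcal/mol too low relative to the separated molecules.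

Does the height depend on the method applied to the same structures? One set of structures, the saddle point and the minima on both sides as optimised at B3LYP-D3(BJ)/def2-SVP, gives a barrier in electronic energy above the separated molecules in the gas phase of 19.0 kcal/mol at B3LYP-D3(BJ)/def2-SVP, 18.7 kcal/mol at B3LYP-D3(BJ)/6-31G(d), 25.3 kcal/mol at ωB97X-D/6-311+G(d,p) and 25.6 kcal/mol at ωB97M-V/def2-TZVP. Set against the geometry's own level, the first alternative is a small matter: with B3LYP-D3(BJ)/def2-SVP as the reference, B3LYP-D3(BJ)/6-31G(d)//B3LYP-D3(BJ)/def2-SVP moves the barrier, counted from the separated molecules, by no more than 0.3 kcal/mol, in electronic energy in the gas phase: the two values count as about the same. The next alternative differs plainly: with B3LYP-D3(BJ)/def2-SVP as the reference, ωB97X-D/6-311+G(d,p)//B3LYP-D3(BJ)/def2-SVP gives a barrier, counted from the separated molecules, that is 6.3 kcal/mol higher, in electronic energy in the gas phase.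

What does a surrounding medium do? The barrier, counted from the separated molecules, moves by 0.6 kcal/mol on the way from the gas phase into a conductor-like polarizable continuum model of toluene, at B3LYP-D3(BJ)/def2-SVP, in electronic energy: the two values count as about the same. The barrier, counted from the separated molecules, rises by 1.3 kcal/mol on the way from the gas phase into the SMD (solvation model based on density) continuum model of toluene, at B3LYP-D3(BJ)/def2-SVP, in electronic energy.

Where does the step lead? The step has a -42.2 kcal/mol reaction energy at ωB97M-V/def2-TZVP//B3LYP-D3(BJ)/def2-SVP in the gas phase, in electronic energy, between the separate, relaxed molecules of the two sides. The blind forecast of -38.0 kcal/mol for the reaction energy in electronic energy between the separate, relaxed molecules of the two sides at ωB97M-V/def2-TZVP//B3LYP-D3(BJ)/def2-SVP in the gas phase came out 4.2 kcal/mol too high. The path shows a -30.9 kcal/mol reaction energy at ωB97M-V/def2-TZVP//B3LYP-D3(BJ)/def2-SVP in the gas phase, in electronic energy, between the minima at the two ends of the path. The same path carries a -26.0 kcal/mol reaction energy at B3LYP-D3(BJ)/def2-SVP in the gas phase, in electronic energy, between the minima at the two ends of the path.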